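Let us begin with what the forecaster could see, and what it could not. It had the structures, the bonds that change, the level and the medium in front of it, and it had no number of the calculation at all. We put the same drawing on the board: `CO[C@H:7]1[C:4](=O)[CH:5]=[C:2]1Oc1ccccc1>>CO/[CH:7]=[C:2](\Oc1ccccc1)[CH:5]=[C:4]=O`. As drawn, from left to right, this step is an electrocyclic ring opening of a cyclobutenone to a vinylketene.

Let us read the left side slowly. It holds a four-membered ring. C4 carries the carbonyl oxygen. C7 carries a hydrogen and the methoxy group. C2 carries the phenoxy group and is joined to C5 by the ring double bond. On the right the ring is gone: C4-C7 breaks, C2-C7 rises to a double bond, C5-C2 drops to a single bond and C4-C5 rises to a double bond. C4 now sits between C5 and the oxygen, with a double bond to each.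

The forecaster reasoned from the substituents. It reasoned that the methoxy group on C7 would rotate outward during the opening. The forecaster expected the lone pair of that group to push into the developing termini and to stabilise the transition state. The phenoxy group on C2 should help to delocalise the emerging framework, though its effect should be smaller. The forecaster concluded that the barrier should sit somewhat under that of the parent ring. Although the methoxy and phenoxy groups sit on the neighbouring carbons C7 and C2, the forecaster mistakenly pictured a product with donors at both ends of its diene part. The transition state should then lie roughly midway along the coordinate, away from either extreme. The forecaster expected C4-C7 to be considerably stretched there and still present as a bond.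

Now we turn to the calculation. The path runs in one stage, and its transition state carries a single imaginary frequency of 444i cm-1.

What does the breaking bond look like along that path? The optimised structures have C4-C7 measuring 1.59 Å at the reactant end of the path and C4-C7 measuring 2.13 Å at the transition state. The forecast of 2.05 Å for C4-C7 is 0.08 Å shorter than the calculated value and counts as a hit.

Next we ask how far each bond has travelled. The bond orders are of Wiberg's kind, in the IAO basis and the charges are IAO charges, at B3LYP-D3(BJ)/def2-SVP. The breaking bond shows a bond order of 0.38 for C4-C7 at the transition state. The other three ring bonds show a bond order of 1.37 for C4-C5, a bond order of 1.30 for C5-C2 and a bond order of 1.25 for C2-C7. C4-C7 stands at 58% of its change in bond order. Where does that place the saddle point as a whole? The blind forecast that the transition state would be central holds: this is a central transition state.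

We can also look at the two carbons that part company. They carry a charge of 0.34 e on C4 at the reactant end of the path and a charge of 0.03 e on C7. Next to those we write a charge of 0.36 e on C4 at the transition state and a charge of -0.04 e on C7.

That leaves the energies for the end of the board. Barriers are counted from the reactant at its lowest located minimum; unless something else is named they are given in enthalpy, in the gas phase, at ωB97M-V/def2-TZVP//B3LYP-D3(BJ)/def2-SVP. For the step as a whole we write down a 2.5 kcal/mol reaction energy in enthalpy between the separate, relaxed molecules of the two sides at ωB97M-V/def2-TZVP//B3LYP-D3(BJ)/def2-SVP in the gas phase. How much does the surrounding medium matter for the climb? Going from the gas phase to the SMD (solvation model based on density) continuum model of acetonitrile at B3LYP-D3(BJ)/def2-SVP, in electronic energy, moves the barrier, counted from the reactant at its lowest located minimum, by 0.3 kcal/mol, which counts as about the same. And going from the gas phase to the SMD (solvation model based on density) continuum model of toluene at B3LYP-D3(BJ)/def2-SVP, in electronic energy, moves the barrier, counted from the reactant at its lowest located minimum, by 0.6 kcal/mol, which counts as about the same.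

Last comes the height of the climb itself. Keeping the structures of the saddle point and of the minima on both sides as B3LYP-D3(BJ)/def2-SVP gave them, the barrier in enthalpy above the reactant at its lowest located minimum in the gas phase is 19.9 kcal/mol at B3LYP-D3(BJ)/def2-SVP, 23.4 kcal/mol at M06-2X/6-31G(d), 22.5 kcal/mol at PBE0-D3(BJ)/def2-SVP, 23.0 kcal/mol at ωB97X-D/6-311+G(d,p) and 22.7 kcal/mol at ωB97M-V/def2-TZVP. The blind forecast of 24.0 kcal/mol for the barrier in enthalpy above the reactant at its lowest located minimum at ωB97M-V/def2-TZVP//B3LYP-D3(BJ)/def2-SVP in the gas phase lies 1.3 kcal/mol over the calculated value and counts as a hit.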